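Which bonds have to be made and broken in `Fc1cccc(/[CH:9]=[CH:3]/[CH2:7][N:4]=[N+:8]=[N-:5])c1>>Fc1cccc([C@@H:9]([N:5]=[N+:8]=[N-:4])[CH:3]=[CH2:7])c1`?

N5-C9 has to be made and N4-C7 has to be broken. As drawn, from left to right, this step is a [3,3]-sigmatropic shift of an allylic azide (Winstein rearrangement). The reactant carries its azide group on C7, a methylene carbon, through N4, and N5 is the outer end of that azide, with the formal negative charge. C7 is joined to C3, and C3-C9 is a double bond, drawn trans. C9 carries one hydrogen and a phenyl ring with a fluorine meta to C9. In the product, N5 is the nitrogen on C9, and N4 is the outer end of the azide, with the formal negative charge. C3-C9 drops to a single bond, and C7-C3 rises to a double bond, which leaves C7 as a terminal methylene. C9 bears four different groups in the product: hydrogen, the fluorinated phenyl ring, the azide through N5 and the vinyl group of C3 and C7. The drawing fixes one configuration at C9.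

Every structure stays as optimised in the gas phase; a solvent model changes the energy alone; all barriers rest on electronic energies from B3LYP-D3(BJ)/def2-SVP; barriers are heights above the reactant at its lowest located minimum. This step's barrier stands at 25.5 kcal/mol in the gas phase and at 24.4 kcal/mol in a conductor-like polarizable continuum model of toluene; the shift with the change of medium is -1.1 kcal/mol. Across the 140 steps counted in this class, the barrier shifts by a median of -0.9 kcal/mol, in eight of ten steps by -1.4 kcal/mol to -0.4 kcal/mol; this step is one of the counted; it lies within that span. As for a further step of this class, take 0.9 kcal/mol off the value in the gas phase, and the result estimates that step's barrier in the conductor-like model of toluene, plus or minus 0.5 kcal/mol (so far does the span reach from its median); the margin is on the shift alone, not on how true the continuum model is; the margin of this class is larger than half of its median shift (0.5 kcal/mol against 0.9 kcal/mol): in eight of ten counted steps the barrier shifts the same way, by -1.4 kcal/mol at one end and -0.4 kcal/mol at the other. Worked through for this step, 25.5 kcal/mol less 0.9 kcal/mol equals 24.6 kcal/mol, while the conductor-like model of toluene gives 24.4 kcal/mol; the two lie 0.2 kcal/mol apart, inside the margin; without the 0.9 kcal/mol of the rule the gap is 1.1 kcal/mol.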